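Start with what the forecaster had in front of it: `O=[C:8]([N:3]=[N+:4]=[N-:5])[CH2:9]CC(F)(F)F>>[N:5]#[N:4].O=[C:8]=[N:3][CH2:9]CC(F)(F)F`. The forecaster thought at once of an azide that would shed dinitrogen while the alkyl chain moved from C8 over to N3.

As drawn, from left to right, this step is a Curtius rearrangement.

Reading the drawing atom by atom. C8 carries the oxygen, N3 and the methylene carbon C9. C9 is joined to a second methylene, which carries the trifluoromethyl group. N3, N4 and N5 make up the azide, with N3 bonded to C8 and doubly bonded to N4. In the azide as drawn, N4 has the formal positive charge and N5 the formal negative one. In the drawn change C9-N3 forms, C9-C8 breaks and N3-N4 breaks. N4 and N5 leave as dinitrogen. C8-N3 rises to a double bond, so C8 ends up doubly bonded to both the oxygen and N3. The oxygen stays on C8 on both sides of the arrow, and the chain beyond C9 is drawn the same on both sides.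

Next the forecaster argued over the height of the barrier. It reasoned that the triple bond of dinitrogen and the cumulated isocyanate system would make the step strongly downhill, and that this would keep the barrier from being very high despite a nitrogen-nitrogen bond and a carbon-carbon bond breaking at once. The forecaster argued that an electron-rich migrating group should help stabilize the electron-poor nitrogen that would develop as dinitrogen departed. It reasoned that the inductive pull of the trifluoromethyl group would leave C9 somewhat less electron-rich than in a plain alkyl chain, and that the barrier should therefore sit a little above that of a simple alkyl case. For the geometry the forecaster pictured N3-N4 already stretched well beyond a double bond. The forming C9-N3 should still be long, with C9 partly detached from C8 in a bridged arrangement. The forecaster concluded that bond breaking would be advanced and bond making incomplete, and that the transition state would be central.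

On to the calculation, where the level is B3LYP-D3(BJ)/def2-TZVP//B3LYP-D3(BJ)/def2-SVP in the gas phase and the energies are given in electronic energy, unless something else is named; a barrier is counted from the minimum at the reactant end of the path. What shape does the path have? The path runs in one stage, with a single imaginary frequency of 513i cm-1.

How high is the climb? The calculation arrives at a 31.1 kcal/mol barrier in electronic energy above the minimum at the reactant end of the path at B3LYP-D3(BJ)/def2-TZVP//B3LYP-D3(BJ)/def2-SVP in the gas phase. The blind forecast of 29.0 kcal/mol for the barrier in electronic energy above the minimum at the reactant end of the path at B3LYP-D3(BJ)/def2-TZVP//B3LYP-D3(BJ)/def2-SVP in the gas phase lies 2.1 kcal/mol under the calculated value. The other energy of the step is its balance from one end to the other. Next comes a -48.4 kcal/mol reaction energy in electronic energy between the minima at the two ends of the path at B3LYP-D3(BJ)/def2-TZVP//B3LYP-D3(BJ)/def2-SVP in the gas phase.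

Then the geometry, beginning with the nitrogen-nitrogen bond that goes. The optimised structures have N3-N4 at 1.24 Å at the reactant end of the path and N3-N4 at 1.84 Å at the transition state. The forecast of 1.80 Å for N3-N4 is 0.04 Å shorter than the calculated value and counts as a hit.

Then the carbon that moves. On its old bond the calculation has C9-C8 at 1.51 Å at the reactant end of the path and C9-C8 at 1.60 Å at the transition state.

The new bond comes next. Its two values in the calculation are C9-N3 at 1.43 Å at the product end of the path and C9-N3 at 2.16 Å at the transition state. The forecast of 2.05 Å for C9-N3 is 0.11 Å shorter than the calculated value and counts as a hit.

How far each bond has come needs a convention of its own: the charges are IAO charges and the bond orders are of Wiberg's kind, in the IAO basis, at B3LYP-D3(BJ)/def2-SVP. The three bonds that form or break come with a C9-N3 bond order of 0.17 at the transition state, a C9-C8 bond order of 0.77 and an N3-N4 bond order of 0.44. The bond order of N3-N4 at the transition state, 0.44, is smaller than that of C9-C8, 0.77. The remaining pair of bonds carries a C8-N3 bond order of 1.46 at the transition state and an N4-N5 bond order of 2.89.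

Now the atoms. On the leaving nitrogen the calculation has N4 with a charge of 0.36 e at the reactant end of the path and N4 with a charge of 0.13 e at the transition state. The carbonyl carbon shows C8 with a charge of 0.44 e at the reactant end of the path and C8 with a charge of 0.42 e at the transition state.

Where does the motion over the barrier lie? Of the stretching of the three forming and breaking bonds in the imaginary mode, N3-N4 makes up 73%, and of the stretching of the three forming and breaking bonds in the imaginary mode, C9-N3 makes up 22%. The three bonds move with a synchronicity of 0.53 at the transition state.

Last, the progress of each bond. N3-N4 stands at 70% of its change in bond order at the transition state, C9-C8 stands at 22% of its change in bond order, and C9-N3 stands at 16% of its change in bond order. At the transition state, C9-N3 is less advanced than N3-N4, and at the transition state, C9-C8 is less advanced than N3-N4. The three forming and breaking bonds have made 36% of their change in bond order on average at the transition state. The blind forecast that the transition state would be central does not hold: the transition state is early.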